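The structures as drawn set out the case: `C/[CH:1]=[C:6](/C)[C:5](=O)[CH2:3]O>>C[C@H:1]([C:6](C)=[C:5]=O)[CH2:3]O`. The reactant is an open-chain ketone of six carbons, and its carbonyl carbon C5 carries two substituents: the hydroxymethyl carbon C3 on one side and the alkene carbon C6 on the other. C6 bears a methyl group and is double-bonded to C1, which bears a hydrogen and a second methyl group. The step takes the hydroxymethyl group from C5 to C1. By its class are meant the steps of two public data sets, computed anew, that share its pattern of bonds formed, broken and changed in order between the same elements.

C3 enters the step with a hydroxyl group and two hydrogens, and it keeps all of these; what it exchanges is its carbon partner. The C3-C5 bond breaks, and C3-C1 forms as a new bond. Within the chain, C5-C6 rises to a double bond and C6-C1 drops to a single bond. C1, C3, C5 and C6 are the reacting atoms, and at the saddle point they form a ring of four atoms. No hydrogen changes its place, and neither oxygen takes part in a bond that changes: the carbonyl oxygen stays on C5 and the hydroxyl oxygen on C3. The methyl groups stay on C1 and C6. The product `C[C:6](=[C:5]=O)[C@@H:1](C)[CH2:3]O` is a ketene: C5 now bears two double bonds, one to oxygen and one to C6, and no other substituent. C1 now bears four different substituents, namely its hydrogen, its methyl group, C6 and C3, and the drawing gives this centre a defined configuration.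

The geometries come from B3LYP-D3(BJ)/def2-SVP; the barriers, electronic energies in the gas phase, count from the minimum at the reactant end of the path. 83.2 kcal/mol at B3LYP/def2-SVP, 82.4 kcal/mol at B3LYP-D3(BJ)/def2-SVP: this step's barrier moves by -0.8 kcal/mol between the two. Of its class 808 steps are computed alike: for them that move has a median of -0.4 kcal/mol, and eight of ten lie between -1.4 kcal/mol and +0.4 kcal/mol: this step lies inside that span. The class's median move, -0.4 kcal/mol, is small: what counts on a next step of this class computed alike is the allowance: the barrier at B3LYP/def2-SVP with the median added came within 1.0 kcal/mol of the barrier at B3LYP-D3(BJ)/def2-SVP in eight of ten or more of these steps. For this step too the sum came within the allowance: 82.8 kcal/mol, 0.4 kcal/mol from its barrier at B3LYP-D3(BJ)/def2-SVP; taken as it is, the barrier at B3LYP/def2-SVP misses that at B3LYP-D3(BJ)/def2-SVP by 0.8 kcal/mol; this step is one of the 808 steps counted.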